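`O=c1o[cH:3][cH:4][c:9](C(F)(F)F)[cH:5]1.[CH:2]#[CH:7]>>O=C1O[C@@H:3]2[CH:4]=[C:9](C(F)(F)F)[C@H:5]1[CH:2]=[CH:7]2`

`O=c1o[cH:3][cH:4][c:9](C(F)(F)F)[cH:5]1.CO[C:7]#[CH:2]>>CO[C:7]1=[CH:2][C@@H:5]2C(=O)O[C@H:3]1[CH:4]=[C:9]2C(F)(F)F`

The two reactions shown share their class: either one, taken from left to right as drawn, is a Diels-Alder reaction of a 2-pyrone with an alkyne.

In the hydrogen member and the methoxy member alike, the left-hand side holds the same pyrone: a ring running from the ring oxygen through C3, C4, C9 and C5 to the carbonyl carbon, with a trifluoromethyl group on C9. Beside it stands an alkyne with C2 and C7 as its two triply bonded carbons. The right-hand side of each reaction is one bicyclic molecule. C3 and C5 are its bridgeheads, and three two-atom bridges link them: the ring oxygen with the carbonyl carbon, C4 with C9, and C7 with C2. This molecule has two bonds that the left-hand side lacks, C5-C2 and C3-C7. With the pyrone drawn in alternating single and double bonds, C4-C3 drops to a single bond and C5-C9 drops to a single bond, so both of these double bonds are gone. C9-C4 rises to a double bond. C2-C7 is a triple bond on the left-hand side and a double bond on the right-hand side. The one group that is changed stands on C7: a hydrogen atom in the hydrogen member, and a methoxy group, attached through its oxygen, in the methoxy member. On each side this group sits directly on an atom whose bonds change: on the left-hand side C7 is an alkyne carbon, and on the right-hand side it is an alkene carbon that also carries the new bond to C3.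

The same structures, those optimised at B3LYP-D3(BJ)/def2-SVP, are used at both levels; a difference of 1.0 kcal/mol or less is too close to call; above that, the lower reaction energy is the more negative or less positive one; the four reaction energies are electronic energies, computed for the gas phase; one definition serves both members: right-hand side less left-hand side, taken between the separate, relaxed molecules of the two sides. At B3LYP-D3(BJ)/def2-SVP the reaction energy of the hydrogen member is -40.4 kcal/mol and that of the methoxy member -49.2 kcal/mol; the methoxy member's reaction energy is the lower of the two, by 8.8 kcal/mol. At B3LYP-D3(BJ)/def2-TZVP the hydrogen member shows a reaction energy of -33.9 kcal/mol, the methoxy member one of -42.5 kcal/mol: a difference of 8.6 kcal/mol, and the methoxy member lies lower. Subtracting the hydrogen member's reaction energy from the methoxy member's gives the energy of a formal exchange: the methoxy member's reaction forwards, the hydrogen member's backwards. From B3LYP-D3(BJ)/def2-SVP to B3LYP-D3(BJ)/def2-TZVP, +6.5 kcal/mol is the shift of the hydrogen member's reaction energy and +6.7 kcal/mol that of the methoxy member's; the difference reads -8.8 kcal/mol at B3LYP-D3(BJ)/def2-SVP and -8.6 kcal/mol at B3LYP-D3(BJ)/def2-TZVP and so changes by 0.2 kcal/mol. In this class, where 533 pairs of 315 reactions are counted, signs aside, the median is 7.0 kcal/mol for a reaction energy's shift and 0.5 kcal/mol for a difference's change, and 1.0 kcal/mol bounds the change in eight pairs out of ten; ranking is possible at B3LYP-D3(BJ)/def2-SVP for 414 pairs: at B3LYP-D3(BJ)/def2-TZVP the ranking comes out the same in 377, opposite in none, too close to call in 37; this pair was itself counted. In the case of one more pair from this class, the difference at B3LYP-D3(BJ)/def2-SVP is kept as the estimate at B3LYP-D3(BJ)/def2-TZVP, with 1.0 kcal/mol either way covering eight cases out of ten; the ranking is kept in 377 of 414 ranked pairs; the 0.5 kcal/mol of a difference compares with 7.0 kcal/mol for a reaction energy on its own: at least double; the 1.0 kcal/mol reflects how the differences scatter, not how accurate either level is. In this pair the difference changes by 0.2 kcal/mol, within the rule's 1.0 kcal/mol; the methoxy member stays the lower member, at B3LYP-D3(BJ)/def2-SVP and at B3LYP-D3(BJ)/def2-TZVP.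

How often such an estimate holds was counted on some computed cases of the class; for further cases it may hold less often.

B3LYP-D3(BJ)/def2-TZVP puts the reaction energies too high: on the same geometries ωB97M-V/def2-TZVP gives -41.7 kcal/mol for the hydrogen member and -51.7 kcal/mol for the methoxy member.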